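I start with what is drawn. The reactant is `C[C:7]1([C-:6]=[NH2+:3])C(=O)N[CH2:2]1`. It holds a ring of four atoms: C7, a carbonyl carbon, a nitrogen with one hydrogen, and the methylene carbon C2. C7 has four carbon neighbours. It carries a methyl group, the carbonyl carbon, C2, and C6 outside the ring. C6 bears a formal negative charge and is drawn with a double bond to N3. N3 has two hydrogens and a formal positive charge.

Now the product, `C[C:7]1=[C:6]([NH2:3])[CH2:2]NC1=O`. This ring has five atoms, and C6 is one of them. C2 is joined to C6 and to the ring nitrogen. N3 is a plain amino group on C6. The methyl group and the carbonyl carbon stay on C7. Both formal charges are gone.

I list the changes. C2-C6 forms. C2-C7 breaks. C6-N3 drops to a single bond. C6-C7 rises to a double bond. So the methylene carbon moves from C7 to the neighbouring carbon, and the ring takes in one atom.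

At the saddle point the reacting atoms C2, C6 and C7 form a ring of three atoms. I commit to that picture: one carbon shifting between two adjacent carbons.

The saddle point and the minima on both sides were optimised at B3LYP-D3(BJ)/def2-SVP. Every other level is a single point on those geometries.

What is open? How high is the barrier at the geometry's own level? How does the number move when the dispersion term is left out? What does each of the other two levels give for the barrier and for the reaction energy?

I need a convention for the energies: barriers are counted from the minimum at the reactant end of the path; unless something else is named they are given in electronic energy, in the gas phase, at B3LYP-D3(BJ)/def2-SVP.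

The geometry's own level comes before the others. The shift of C2 has a barrier in electronic energy above the minimum at the reactant end of the path at B3LYP-D3(BJ)/def2-SVP in the gas phase that comes to 29.1 kcal/mol. The step ends with a reaction energy in electronic energy between the minima at the two ends of the path at B3LYP-D3(BJ)/def2-SVP in the gas phase that comes to -58.9 kcal/mol.

Next I take away the dispersion term and keep the rest. That leaves a barrier in electronic energy above the minimum at the reactant end of the path at B3LYP/def2-SVP//B3LYP-D3(BJ)/def2-SVP in the gas phase that comes to 28.8 kcal/mol. For the term itself, at B3LYP-D3(BJ)/def2-SVP, in electronic energy, the D3(BJ) dispersion term moves the barrier, counted from the minimum at the reactant end of the path, by 0.4 kcal/mol, which counts as about the same. The two ends are then separated by a reaction energy in electronic energy between the minima at the two ends of the path at B3LYP/def2-SVP//B3LYP-D3(BJ)/def2-SVP in the gas phase that comes to -59.3 kcal/mol.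

Now the next level by name. The single points yield a barrier in electronic energy above the minimum at the reactant end of the path at M06-2X/def2-TZVP//B3LYP-D3(BJ)/def2-SVP in the gas phase that comes to 29.5 kcal/mol. As for the shift, set against B3LYP-D3(BJ)/def2-SVP, M06-2X/def2-TZVP//B3LYP-D3(BJ)/def2-SVP moves the barrier, counted from the minimum at the reactant end of the path, by 0.4 kcal/mol, which counts as about the same, both in electronic energy in the gas phase. Beside it stands a reaction energy in electronic energy between the minima at the two ends of the path at M06-2X/def2-TZVP//B3LYP-D3(BJ)/def2-SVP in the gas phase that comes to -57.8 kcal/mol.

One level remains. For the two ends I find a reaction energy in electronic energy between the minima at the two ends of the path at ωB97M-V/def2-TZVP//B3LYP-D3(BJ)/def2-SVP in the gas phase that comes to -55.4 kcal/mol. The saddle point has a barrier in electronic energy above the minimum at the reactant end of the path at ωB97M-V/def2-TZVP//B3LYP-D3(BJ)/def2-SVP in the gas phase that comes to 30.3 kcal/mol. As for the shift, set against B3LYP-D3(BJ)/def2-SVP, ωB97M-V/def2-TZVP//B3LYP-D3(BJ)/def2-SVP raises the barrier, counted from the minimum at the reactant end of the path, by 1.2 kcal/mol, both in electronic energy in the gas phase.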